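The forecaster could see two drawn molecules, the product, the list of bonds that change, and the method to be used. It could see no energy, no optimised geometry and no bond order. In the naming used from here on, partner A is `C=[C:3]=[CH2:8]`, which bears C3 and C8, and partner B is `N=[C:2]=[O:4]`, which bears C2 and O4.

What do the drawings alone show? Each molecule is a chain of three heavy atoms joined by two double bonds. In the product, `[H]/N=[C:2]1\[CH2:8][C:3](=C)[O:4]1`, a ring of four atoms holds C2, O4, C3 and C8. C8-C2 forms and C3-O4 forms. C3 keeps a methylene group outside the ring, and C2 keeps its double bond to nitrogen outside the ring.

How high did the forecaster put the climb? The forecaster reasoned that closing a small ring with two double bonds outside it should be costly. It reasoned that both chains would give up their cumulated double bonds, and that the two new single bonds would repay this only in part. From this it guessed a barrier.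

What did it think of the two new bonds at the saddle point? The forecaster pictured the terminal carbon of one chain attacking the middle carbon of the other. The carbon-carbon contact was expected to be the more advanced of the two, and the carbon-oxygen contact was expected to be still long.

Where along the path did it place the saddle point? The forecaster judged that the reaction energy should be close to zero, so the transition state should be central.

Now the geometry. In the optimised saddle point the reacting atoms form a ring of four atoms, and the path runs in one stage. The carbon-carbon contact comes out as C8-C2 at 1.85 Å at the transition state, against C8-C2 at 1.53 Å at the product end of the path. On this distance, the blind forecast of 2.10 Å for C8-C2 at the transition state is 0.25 Å longer than the calculated value.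

The second contact is the one to oxygen. The same structure has C3-O4 at 2.08 Å, and the finished ring has C3-O4 at 1.40 Å at the product end of the path. The blind forecast of 2.30 Å for C3-O4 at the transition state is 0.22 Å longer than the calculated value.

How high is the barrier? A word on conventions is needed here: unless something else is named, an energy here is an electronic energy at B3LYP-D3(BJ)/def2-SVP in the gas phase, and a barrier is counted from the separated molecules. Split into its parts, the 11.8 kcal/mol of electronic energy to distort partner A, the 26.1 kcal/mol of electronic energy to distort partner B and the electronic interaction energy of 12.5 kcal/mol between them add up to the barrier of 50.4 kcal/mol in electronic energy above the separated molecules at B3LYP-D3(BJ)/def2-SVP in the gas phase. For the height itself, the blind forecast of 31.0 kcal/mol for the barrier in electronic energy above the separated molecules at B3LYP-D3(BJ)/def2-SVP in the gas phase lies 19.4 kcal/mol under the calculated value.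

How far have the bonds come at that point? In what follows, by bond order is meant the Wiberg bond order in the IAO basis, by charge the IAO charge. The calculation finds C8-C2 with a bond order of 0.50 at the transition state and C3-O4 with a bond order of 0.24. Among the bonds already present, it shows C8-C3 with a bond order of 1.31 and C2-O4 with a bond order of 1.45. C8-C2 has covered 52% of the way to its product bond order, and C3-O4 has covered 24% of the way to its product bond order. Over both, the two forming bonds have made 38% of their change in bond order on average. As to the place of the saddle point on the path, the blind forecast that the transition state would be central does not hold: this is an early transition state.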